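`C[c:8]1[cH:2][cH:1]c(=O)o[cH:7]1.Br[C:5]#[CH:3]`

The structures as drawn place different groups around the reacting carbons of the six-membered ring. C7 is bonded to the ring oxygen, C1 is bonded to the carbonyl carbon, and C8, the neighbour of C7, bears the methyl group. C2 joins C1 to C8. On the open-chain partner, C5 bears the bromine and C3 bears a hydrogen. The step in question is `C[c:8]1[cH:2][cH:1]c(=O)o[cH:7]1.Br[C:5]#[CH:3]>>C[C:8]1=[CH:2][C@H:1]2C(=O)O[C@@H:7]1[C:5](Br)=[CH:3]2`. The step drawn here, read from left to right, is a Diels-Alder reaction of a 2-pyrone with an alkyne.

Two bonds form, C1-C3 and C7-C5, and none is drawn as breaking. In the drawn product, C2-C8 rises to a double bond, C1-C2 and C8-C7 drop to single bonds, and C3-C5 drops to a double bond.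

The forecaster expected both new bonds to form in one event, so the path should run in one stage. The forecaster reasoned, mistakenly, that the ring oxygen should enrich C7 and that C1 should be the poorer donor (that oxygen in fact enriches C8 and C1, making C1 the better donor end of the diene); from its reversed ranking it expected C7-C5 to change before C1-C3. The forecaster argued that an alkyne should be a poorer partner than an alkene and that bromine should help only a little; it expected the stabilization given up by the pyrone ring to add to the barrier. The forecaster reasoned that the step should release enough energy to put the transition state midway, and it expected a central transition state.

Unless something else is named, an energy here is an electronic energy at B3LYP-D3(BJ)/def2-SVP in the gas phase, and a barrier is counted from the complex of the two partners. The bond orders are of Wiberg's kind, in the IAO basis.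

Watch C1-C3 and C7-C5 from the outset: 2% into the stretch of the path in which the bonds change, the electronic energy at B3LYP-D3(BJ)/def2-SVP in the gas phase stands at 13.7 kcal/mol above the complex of the two partners; C1-C3 is 2.66 Å long (bond order 0.05), C7-C5 is 2.64 Å long (0.06).

Where does the transition state lie? The transition state comes at 37% of the stretch of the path in which the bonds change. The blind forecast that the transition state would be central does not hold: judged by how far the bond changes have come at the transition state, 31% on average (under 40% early, over 60% late), the transition state is early; the per cent of the stretch says where it lies on the way, which is another measure.

How high is that saddle point? The calculation gives a 27.2 kcal/mol barrier in electronic energy above the complex of the two partners at ωB97M-V/def2-TZVP//B3LYP-D3(BJ)/def2-SVP in the gas phase. Beside it stands a 24.1 kcal/mol barrier in electronic energy above the complex of the two partners at B3LYP-D3(BJ)/def2-SVP in the gas phase. On the barrier itself, the blind forecast of 27.0 kcal/mol for the barrier in electronic energy above the complex of the two partners at B3LYP-D3(BJ)/def2-SVP in the gas phase lies 2.9 kcal/mol over the calculated value.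

Do C7-C5 and C1-C3 change one after the other? C7-C5 and C1-C3 are about equally far along at the transition state. Along the stretch, C7-C5 is half changed at 48% of the stretch of the path in which the bonds change, and C1-C3 is half changed at 53% of that stretch. For the sequence of these two bonds, the blind forecast that C7-C5 would change before C1-C3 along the path has the numbers leaning in its favour: they put C7-C5 ahead, though not by enough on every measure for a firm call. The forecast that the path would run in one stage holds: the path runs in one stage.

Beyond the transition state, the bonds to look at are again C1-C3 and C7-C5: 49% into the stretch of the path in which the bonds change, the electronic energy at B3LYP-D3(BJ)/def2-SVP in the gas phase stands at 21.1 kcal/mol above the complex of the two partners; C1-C3 is 2.23 Å long (bond order 0.44), C7-C5 is 2.05 Å long (0.52).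

At 49% of that stretch the path is not yet at its end: the energy there lies 59.5 kcal/mol above the minimum at the product end of the path. The step as a whole has a -38.4 kcal/mol reaction energy in electronic energy between the minima at the two ends of the path at B3LYP-D3(BJ)/def2-SVP in the gas phase.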